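`CC(=O)[C:8]#[N+:7][O-:6].C[C:5]#[C:1]C1OCCO1`

Start with the ring of atoms in which the bonds change: C8, N7 and O6 from one molecule, C5 and C1 from the other, five atoms in all. The reaction as drawn is `CC(=O)[C:8]#[N+:7][O-:6].C[C:5]#[C:1]C1OCCO1>>CC(=O)[c:8]1[n:7][o:6][c:5](C)[c:1]1C1OCCO1`. The step drawn here, read from left to right, is a 1,3-dipolar cycloaddition of a nitrile oxide to an alkyne.

On the left, `CC(=O)[C:8]#[N+:7][O-:6]` carries an acetyl group on C8, and a triple bond ties C8 to N7, with O6 on N7. N7 bears the positive formal charge and O6 the negative one. In `C[C:5]#[C:1]C1OCCO1` a triple bond joins C5 and C1: C5 carries a methyl group and C1 the cyclic acetal. On the right, `CC(=O)[c:8]1[n:7][o:6][c:5](C)[c:1]1C1OCCO1` holds C8, N7, O6, C5 and C1 in one ring, with the acetyl group still on C8, the methyl group on C5 and the acetal on C1. Two bonds form, C8-C1 and O6-C5. The acetyl-bearing carbon C8 ends up joined to the acetal-bearing carbon C1, and O6 to the methyl-bearing C5. N7 makes no new bond of its own: it links C8 and O6 in the new ring. The acetal ring and the carbonyl of the acetyl group come through as drawn. How high the step stands and how the two joins share the path are open from the drawing.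

For the numbers, the level is B3LYP-D3(BJ)/def2-SVP in the gas phase and the energies are given in electronic energy, unless something else is named; a barrier is counted from the complex of the two partners. As for the bonds, charges are IAO charges and bond orders are Wiberg bond orders in the IAO basis.

The atom pairs to watch are C8-C1 and O6-C5: at 1% of the stretch of the path in which the bonds change the electronic energy at B3LYP-D3(BJ)/def2-SVP in the gas phase is 13.2 kcal/mol above the complex of the two partners, with C8-C1 at 2.49 Å (bond order 0.08), O6-C5 at 2.67 Å (0.05).

Where does the transition state lie? The transition state lies at 20% of the stretch of the path in which the bonds change. How high does it stand? The calculation finds a barrier in electronic energy above the complex of the two partners at B3LYP-D3(BJ)/def2-SVP in the gas phase that comes to 16.6 kcal/mol. Beside it stands a barrier in electronic energy above the complex of the two partners at ωB97M-V/def2-TZVP//B3LYP-D3(BJ)/def2-SVP in the gas phase that comes to 18.7 kcal/mol. How far have the two new bonds come by then? The two forming bonds have made 17% of their change in bond order at the transition state, on average: by that measure (under 40% early, over 60% late) it is early; where it lies on the way, in per cent of the stretch, is another measure.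

Do C8-C1 and O6-C5 change together or one after the other? Along the path C8-C1 changes before O6-C5. Where on the path does each bond get its change half done? C8-C1 is half changed at 41% of the stretch of the path in which the bonds change, and O6-C5 is half changed at 61% of that stretch. Along the path the bonds change in one stage.

Back to the ring atoms C8, C1, O6 and C5 once more: at 74% of the stretch of the path in which the bonds change the electronic energy at B3LYP-D3(BJ)/def2-SVP in the gas phase is 27.4 kcal/mol below the complex of the two partners, with C8-C1 at 1.55 Å (bond order 1.02), O6-C5 at 1.86 Å (0.72). The point at 74% of that stretch is not the path's end: its energy stands 49.3 kcal/mol above the minimum at the product end of the path. For the whole step, the calculation gives a -76.7 kcal/mol reaction energy in electronic energy between the minima at the two ends of the path at B3LYP-D3(BJ)/def2-SVP in the gas phase.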